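Which bonds between the labelled atoms have to be broken and made in `COC(=O)[C@@:6]12C[C@@](C)(F)[C@@H:8]([CH:7]=[CH:4]1)[O:3][C:2]2=O>>COC(=O)[C:6]1=[CH:4][CH:7]=[CH:8][C@](C)(F)C1.O=[C:2]=[O:3]`?

The step drawn here, read from left to right, is a retro-Diels-Alder loss of carbon dioxide from the bicyclic adduct of a 2-pyrone and an alkene.

What is the reactant? It is a bicycle with C6 and C8 as bridgeheads, joined by three bridges of two atoms each. One bridge is C4 and C7, linked by a double bond. One is the cyclic ester link of C2 and O3, with a carbonyl oxygen on C2. One is a methylene carbon on C6 and, bonded to it and to C8, a carbon that bears a methyl group and a fluorine.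

What sits at the reacting atoms? C6 carries a methyl ester group and has no hydrogen. C8, C7 and C4 each carry one hydrogen.

Which bonds change? Two bonds break: C6-C2 and C8-O3. O3-C2 rises to a double bond, and C2 leaves with O3 and its carbonyl oxygen as carbon dioxide. C6-C4 rises to a double bond, C7-C8 rises to a double bond, and C4-C7 drops to a single bond.

What is the other product? It is `COC(=O)[C:6]1=[CH:4][CH:7]=[CH:8][C@](C)(F)C1`, a cyclohexadiene in which the diene runs C6, C4, C7, C8.

Each barrier stands above the reactant at its lowest located minimum; all barriers rest on electronic energies from B3LYP-D3(BJ)/def2-SVP; the structures are the gas-phase ones throughout, and a solvent model is laid on them in single-point calculations.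

This step's barrier is 30.1 kcal/mol in the gas phase and 29.1 kcal/mol in a conductor-like polarizable continuum model of acetonitrile: a change of -1.0 kcal/mol.

Looking at all 400 counted steps of this class, the median of the shifts is -1.8 kcal/mol, and -2.4 kcal/mol to -0.8 kcal/mol is the span of eight in ten; this step is one of the counted; it lies within that span.

When a further step of the class is taken up, the estimate of the barrier in the conductor-like model of acetonitrile is the value in the gas phase less 1.8 kcal/mol; the margin that goes with the estimate is 1.0 kcal/mol, the span's greatest distance from the median; the margin speaks of the shift alone and leaves open whether the continuum model is right; the margin of this class is larger than half of its median shift (1.0 kcal/mol against 1.8 kcal/mol): in eight of ten counted steps the barrier shifts the same way, by -2.4 kcal/mol at one end and -0.8 kcal/mol at the other.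

This step's barrier by the rule is 30.1 kcal/mol less 1.8 kcal/mol, which is 28.3 kcal/mol; the calculation in the conductor-like model of acetonitrile gives 29.1 kcal/mol, a distance of 0.8 kcal/mol, inside the margin; had nothing been taken off, 1.0 kcal/mol would lie between the two.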